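Start from the two molecules as drawn. In `CC(O)[N:5]=[CH2:1]` the nitrogen N5 is doubly bonded to the methylene carbon C1, and its other neighbour is a carbon that bears a methyl group and a hydroxyl group. In `[CH3:4][N:9]=[CH2:7]` the nitrogen N9 sits between the methylene carbon C7, to which it is doubly bonded, and the methyl carbon C4, which holds H4.

What has to change to reach `CC(O)[N:5]([CH2:7][N:9]=[CH2:4])[CH3:1]`? Two bonds form: C7-N5 forms and C1-H4 forms. One bond breaks: C4-H4 breaks. Around these, C1-N5 drops to a single bond, C7-N9 drops to a single bond, and C4-N9 rises to a double bond. N5 ends as an amine nitrogen with three carbon neighbours, and the imine of the second molecule has moved across N9 to the other carbon.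

How are the reacting atoms arranged at the saddle point? C1, N5, C7, N9, C4 and H4 form a ring of six atoms there. The saddle point and the minima on both sides of it were optimised at B3LYP-D3(BJ)/def2-SVP in the gas phase; every other level is a single point on those structures.

How high is the barrier, and what number does each level attach to it? One convention comes ahead of the energies: unless something else is named, an energy here is an electronic energy at B3LYP-D3(BJ)/def2-SVP in the gas phase, and a barrier is counted from the separated molecules.

At the geometry's own level the step has a 22.3 kcal/mol barrier in electronic energy above the separated molecules at B3LYP-D3(BJ)/def2-SVP in the gas phase. With the dispersion term left out, the computed value is a 28.7 kcal/mol barrier in electronic energy above the separated molecules at B3LYP/def2-SVP//B3LYP-D3(BJ)/def2-SVP in the gas phase. Next stands a 28.8 kcal/mol barrier in electronic energy above the separated molecules at M06-2X/def2-TZVP//B3LYP-D3(BJ)/def2-SVP in the gas phase. The remaining level yields a 30.2 kcal/mol barrier in electronic energy above the separated molecules at ωB97M-V/def2-TZVP//B3LYP-D3(BJ)/def2-SVP in the gas phase.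

What does the dispersion term do here? At B3LYP-D3(BJ)/def2-SVP, in electronic energy, the D3(BJ) dispersion term lowers the barrier, counted from the separated molecules, by 6.4 kcal/mol.

How do the two other levels stand against the geometry's own? Set against B3LYP-D3(BJ)/def2-SVP, M06-2X/def2-TZVP//B3LYP-D3(BJ)/def2-SVP raises the barrier, counted from the separated molecules, by 6.6 kcal/mol, both in electronic energy in the gas phase. Set against B3LYP-D3(BJ)/def2-SVP, ωB97M-V/def2-TZVP//B3LYP-D3(BJ)/def2-SVP raises the barrier, counted from the separated molecules, by 7.9 kcal/mol, both in electronic energy in the gas phase.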